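In `O=[C:6]([CH:2]=[N+:7]=[N-:5])[CH2:8]C1OCCO1>>[N:5]#[N:7].O=[C:6]=[CH:2][CH2:8]C1OCCO1`, C8-C2 forms. C8-C6 breaks, and C2-N7 breaks. The step drawn here, read from left to right, is a Wolff rearrangement. The reactant, `[N-:5]=[N+:7]=[CH:2][C:6](=O)[CH2:8]C1OCCO1`, is a diazo ketone. Its carbonyl carbon C6 carries the oxygen and two carbon neighbours, C2 and C8. C2 bears one hydrogen and the diazo group, in which N7 stands between C2 and N5, with a formal positive charge on N7 and a formal negative charge on N5. C8 is a methylene carbon, and its other neighbour is a carbon of a five-membered ring of three carbons and two oxygens; that ring carbon is bonded to both oxygens and carries one hydrogen. Of the two products, `[N:5]#[N:7]` is dinitrogen, with N5 and N7 joined by a triple bond. The other, `O=[C:6]=[CH:2][CH2:8]C1OCCO1`, is a ketene, in which C6 stands between the oxygen and C2. C6-C2 rises to a double bond, and C8 passes from C6 to C2. Each barrier stands above the reactant at its lowest located minimum; the geometries are those optimised in the gas phase, and a solvent model enters by single-point energies on them; one level serves throughout, B3LYP-D3(BJ)/def2-SVP, and the energies are electronic. For this step a barrier of 44.0 kcal/mol in a conductor-like polarizable continuum model of acetonitrile stands beside one of 45.2 kcal/mol in the SMD (solvation model based on density) continuum model of acetonitrile: a change of +1.2 kcal/mol. With 110 steps of this class counted, the same change of model shifts the barrier by +0.6 kcal/mol in the median, and by +0.3 kcal/mol to +0.8 kcal/mol in eight of ten; this step belongs to those counted and lies above that span. When a further step of the class is taken up, add 0.6 kcal/mol to the value in the conductor-like model of acetonitrile, and the result estimates that step's barrier in the SMD model of acetonitrile; the margin that goes with the estimate is 0.3 kcal/mol, the farthest that the span runs from its median; the margin speaks of the shift alone and leaves open whether either model is right. For the step at hand, 44.0 kcal/mol plus 0.6 kcal/mol gives 44.6 kcal/mol, while the SMD model of acetonitrile gives 45.2 kcal/mol; the two lie 0.6 kcal/mol apart, outside the margin; without the 0.6 kcal/mol of the rule the gap is 1.2 kcal/mol. On the same geometries the more reliable ωB97M-V/def2-TZVP puts this step's gas-phase barrier 12.0 kcal/mol lower than B3LYP-D3(BJ)/def2-SVP does.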